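`COC(=O)C[N+:3](=[CH2:2])[O-:5].COC(=O)OC[C:4]#[CH:8]`

The ring in which the bonds change holds five atoms, C2, N3, O5, C4 and C8, and the reaction as drawn is `COC(=O)C[N+:3](=[CH2:2])[O-:5].COC(=O)OC[C:4]#[CH:8]>>COC(=O)C[N:3]1[CH2:2][CH:8]=[C:4](COC(=O)OC)[O:5]1`. As drawn, from left to right, this step is a 1,3-dipolar cycloaddition of a nitrone to an alkyne. Partner A is `[CH2:2]=[N+:3]([O-:5])CC(=O)OC`, which bears C2, N3 and O5, and partner B is `[CH:8]#[C:4]COC(=O)OC`, which bears C4 and C8.

The drawing settles the connections. C2 has to join C8 and O5 has to join C4, so two bonds form and a ring of five atoms closes. In partner A, N3 carries the formal positive charge and O5 the formal negative one. C2 is a methylene end, doubly bonded to N3, and N3 also carries a methylene that bears the ester group. In partner B, C8 carries a hydrogen, while C4 carries a methylene that bears the carbonate group. In the product, C2-N3 has dropped to a single bond and C8-C4 is a double bond.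

What stays open is how long the new contacts are at the saddle point, how far they have come, which partner gives up electrons, and how high the climb is.

Start with the distances. The optimised structure has 2.16 Å for C2-C8 and 2.19 Å for O5-C4 at the transition state. The product has C2-C8 at 1.51 Å at the product end of the path and O5-C4 at 1.37 Å.

Distances alone leave the progress open, and a measure of bonding is needed. Here, by bond order is meant the Wiberg bond order in the IAO basis, by charge the IAO charge, at B3LYP-D3(BJ)/def2-SVP. The saddle point has C2-C8 with a bond order of 0.36 at the transition state and O5-C4 with a bond order of 0.27. C2-C8 has made 35% of its change in bond order, and O5-C4 has made 25% of its change in bond order. On average the two forming bonds stand at 30% of their change in bond order, and the transition state is early.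

What of the bonds already present between the ring atoms? The same structure has C2-N3 with a bond order of 1.39 at the transition state, C8-C4 with a bond order of 2.50 and N3-O5 with a bond order of 1.24.

Is there any intermediate on the way? The path has a single stage.

Which partner gives electrons at the saddle point? Partner A has given up 0.04 e of charge at the transition state, and partner B has taken up 0.04 e of charge at the transition state. Do the frontier orbitals of the separate partners single out a direction? The gap from the HOMO of partner A to the LUMO of partner B at B3LYP-D3(BJ)/def2-SVP, 6.6 eV, and the gap from the HOMO of partner B to the LUMO of partner A at B3LYP-D3(BJ)/def2-SVP, 6.8 eV, are about the same.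

Now the energies, and first their terms: the level is ωB97M-V/def2-TZVP//B3LYP-D3(BJ)/def2-SVP in the gas phase, the energies are given in electronic energy and a barrier is counted from the complex of the two partners, unless something else is named. How high is the climb? The calculation gives a barrier of 14.5 kcal/mol at ωB97M-V/def2-TZVP//B3LYP-D3(BJ)/def2-SVP in the gas phase, in electronic energy, above the complex of the two partners.

Where does the step end? The computed path closes with a -48.4 kcal/mol reaction energy at ωB97M-V/def2-TZVP//B3LYP-D3(BJ)/def2-SVP in the gas phase, in electronic energy, between the minima at the two ends of the path.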